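Take the step as drawn, `C/[N+:6]([CH2-:8])=[CH:7]/[C:9](C)=O.c1cc([C:2]#[CH:3])co1>>C[N:6]1[CH2:8][CH:3]=[C:2](c2ccoc2)[C@H:7]1[C:9](C)=O`, and look at what sits on the reacting atoms. C7 carries an acetyl group and one hydrogen, and it is bonded to N6. N6 carries a methyl group, and C8 is a methylene end. On the other partner, C2 bears a furan ring, and C3 is the terminal carbon with its hydrogen. Which bonds must form? C7-C2 forms and C8-C3 forms. The product holds a five-membered ring with a double bond in it.

As drawn, from left to right, this step is a 1,3-dipolar cycloaddition of an azomethine ylide to an alkyne.

What would you expect from the structures alone? The forecaster reasoned that the acetyl group would stabilise the ylide and dampen its nucleophilicity at C7. It thought the alkyne only mildly activated. The forecaster expected a real barrier, somewhat higher than for a highly activated alkene. And the energy of the whole step? The forecaster reasoned that the ylide was a reactive, high-energy species. It expected two strong new sigma bonds to outweigh the loss of one weak pi bond of the alkyne.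

Now let us turn to the calculation. The setting, unless another is named: electronic energy, ωB97M-V/def2-TZVP//B3LYP-D3(BJ)/def2-SVP, the gas phase, with a barrier measured from the separated molecules.

How high is the climb? The saddle point stands at a barrier of 5.9 kcal/mol at ωB97M-V/def2-TZVP//B3LYP-D3(BJ)/def2-SVP in the gas phase, in electronic energy, above the separated molecules. The blind forecast of 13.0 kcal/mol for the barrier in electronic energy above the separated molecules at ωB97M-V/def2-TZVP//B3LYP-D3(BJ)/def2-SVP in the gas phase lies 7.1 kcal/mol over the calculated value.

What happens as you change the kind of energy? The barrier, counted from the separated molecules, moves by 0.8 kcal/mol when electronic energy with zero-point energy takes the place of electronic energy at B3LYP-D3(BJ)/def2-SVP in the gas phase: the two values count as about the same. Enthalpy comes next, and there you have a barrier of 6.5 kcal/mol at ωB97M-V/def2-TZVP//B3LYP-D3(BJ)/def2-SVP in the gas phase, in enthalpy, above the separated molecules. Free energy brings a barrier of 19.1 kcal/mol at ωB97M-V/def2-TZVP//B3LYP-D3(BJ)/def2-SVP in the gas phase, in free energy (harmonic, 1 atm), above the separated molecules. Change the treatment of the low modes and you reach a barrier of 20.2 kcal/mol at ωB97M-V/def2-TZVP//B3LYP-D3(BJ)/def2-SVP in the gas phase, in free energy (low modes after Grimme, 1 atm), above the separated molecules. A standard state fixes the reference pressure or concentration of each dissolved species, and every free energy is quoted against it. Set that reference to a concentration and you have a barrier of 18.3 kcal/mol at ωB97M-V/def2-TZVP//B3LYP-D3(BJ)/def2-SVP in the gas phase, in free energy (low modes after Grimme, 1 M), above the separated molecules.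

From where do you count? From the complex you get a barrier of 13.9 kcal/mol at ωB97M-V/def2-TZVP//B3LYP-D3(BJ)/def2-SVP in the gas phase, in electronic energy, above the complex of the two partners. Beside it stands a barrier of 14.7 kcal/mol at ωB97M-V/def2-TZVP//B3LYP-D3(BJ)/def2-SVP in the gas phase, in free energy (low modes after Grimme, 1 atm), above the complex of the two partners.

Where does the step lead? The path has a -58.7 kcal/mol reaction energy at ωB97M-V/def2-TZVP//B3LYP-D3(BJ)/def2-SVP in the gas phase, in electronic energy, between the minima at the two ends of the path. The step also has a -73.1 kcal/mol reaction energy at ωB97M-V/def2-TZVP//B3LYP-D3(BJ)/def2-SVP in the gas phase, in electronic energy, between the separate, relaxed molecules of the two sides. The blind forecast of -55.0 kcal/mol for the reaction energy in electronic energy between the separate, relaxed molecules of the two sides at ωB97M-V/def2-TZVP//B3LYP-D3(BJ)/def2-SVP in the gas phase lies 18.1 kcal/mol over the calculated value.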